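Start with what is drawn. In `C=[C:1]=[C:5](C)/[N:2]=[C:7](\C)O` the atom C1 is the middle carbon of an allene: on one side it holds a terminal methylene end, on the other it is doubly bonded to C5. C5 carries a methyl group and the nitrogen N2. N2 in turn is doubly bonded to C7, and C7 bears a methyl group and a hydroxyl group. The chain C1, C5, N2, C7 is thus a run of two double bonds with a single bond between them.

The product is `C=[C:1]1[C:5](C)=[N:2][C:7]1(C)O`. C7 is now joined to C1, so a ring closes, and the ring as drawn has four members. C7-C1 is the new bond. C5-C1 drops to a single bond, C5-N2 rises to a double bond, and C7-N2 drops to a single bond. The methylene end stays doubly bonded to C1 and now hangs outside the ring; the hydroxyl and methyl groups stay on C7. At the saddle point the reacting atoms form a ring of four atoms.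

What does a bench chemist want from such a result? How high is the climb to that saddle point, and is the ring worth anything in energy against the open chain? And how much does the answer move when the same structures are handed to another level?

One convention comes ahead of any energy: unless something else is named, an energy here is an electronic energy at B3LYP-D3(BJ)/def2-SVP in the gas phase, and a barrier is counted from the minimum at the reactant end of the path. For the ring closure the calculation finds a barrier of 32.8 kcal/mol in electronic energy above the minimum at the reactant end of the path at B3LYP-D3(BJ)/def2-SVP in the gas phase. Across the step it gives a reaction energy in electronic energy between the minima at the two ends of the path at B3LYP-D3(BJ)/def2-SVP in the gas phase that comes to 3.8 kcal/mol.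

Now the other levels, one name at a time. As a single point on those structures, going from B3LYP-D3(BJ)/def2-SVP to B3LYP/def2-SVP//B3LYP-D3(BJ)/def2-SVP, in electronic energy in the gas phase, moves the barrier, counted from the minimum at the reactant end of the path, by 0.3 kcal/mol, which counts as about the same. Next, going from B3LYP-D3(BJ)/def2-SVP to M06-2X/def2-TZVP//B3LYP-D3(BJ)/def2-SVP, in electronic energy in the gas phase, raises the barrier, counted from the minimum at the reactant end of the path, by 2.5 kcal/mol. This level also returns a reaction energy in electronic energy between the minima at the two ends of the path at M06-2X/def2-TZVP//B3LYP-D3(BJ)/def2-SVP in the gas phase that comes to 2.2 kcal/mol. Then, going from B3LYP-D3(BJ)/def2-SVP to ωB97M-V/def2-TZVP//B3LYP-D3(BJ)/def2-SVP, in electronic energy in the gas phase, moves the barrier, counted from the minimum at the reactant end of the path, by 0.0 kcal/mol, which counts as about the same. Here the two ends of the path are separated by a reaction energy in electronic energy between the minima at the two ends of the path at ωB97M-V/def2-TZVP//B3LYP-D3(BJ)/def2-SVP in the gas phase that comes to -0.6 kcal/mol. Side by side, keeping the structures of the saddle point and of the minima on both sides as B3LYP-D3(BJ)/def2-SVP gave them, the barrier in electronic energy above the minimum at the reactant end of the path in the gas phase is 32.8 kcal/mol at B3LYP-D3(BJ)/def2-SVP, 33.1 kcal/mol at B3LYP/def2-SVP, 35.4 kcal/mol at M06-2X/def2-TZVP and 32.9 kcal/mol at ωB97M-V/def2-TZVP.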